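`C/[CH:1]=[CH:3]/OC(F)(F)F.Clc1ccc([C:9](=[O:6])[O:5][OH:10])cc1`

What does exchanging the chloro group on C3 for the trifluoromethoxy group do to the barrier and to the transition state of this oxygen transfer? The alkene `C/[CH:1]=[CH:3]/OC(F)(F)F` carries a methyl group on C1 and the trifluoromethoxy group on C3, and in `C/[CH:1]=[CH:3]/Cl` chlorine stands on C3 in its place. The varied group thus sits directly on an atom that gains a bond. The partner in both members is the peracid `Clc1ccc([C:9](=[O:6])[O:5][OH:10])cc1`, and the reaction as drawn for the first member is `C/[CH:1]=[CH:3]/OC(F)(F)F.Clc1ccc([C:9](=[O:6])[O:5][OH:10])cc1>>C[C@H:1]1[C@H:3](OC(F)(F)F)[O:10]1.Clc1ccc([C:9]([OH:6])=[O:5])cc1`. C1-O10 and C3-O10 form, O10-O5 and O10-H10 break, and H10-O6 forms. As drawn, C1-C3 and C9-O6 each drop to a single bond, and O5-C9 rises to a double bond.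

The forecaster reasoned that the peracid oxygen would act as the electrophile, and it expected the barrier to depend on the pi density of the alkene. It judged that both groups would withdraw density by induction, and it thought the pull of the trifluoromethoxy group would be the stronger. It argued that the chlorine lone pairs would overlap poorly with the carbon pi orbital, and it reasoned that the oxygen lone pairs would overlap well enough to push some density onto C1. It also thought that the ether oxygen would offer a site for a weak contact with the acidic peracid hydrogen. The forecaster concluded that the trifluoromethoxy member would have the lower barrier, and it guessed a figure for the gap.

The level is ωB97M-V/def2-TZVP//B3LYP-D3(BJ)/def2-SVP in the gas phase, the energies are given in electronic energy and a barrier is counted from the separated molecules, unless something else is named. The blind forecast that the trifluoromethoxy member would have the lower barrier holds: the barrier in electronic energy above the separated molecules at ωB97M-V/def2-TZVP//B3LYP-D3(BJ)/def2-SVP in the gas phase for the chloro member, 24.5 kcal/mol, is higher than that for the trifluoromethoxy member, 22.8 kcal/mol. On the size of the gap, the blind forecast of 1.5 kcal/mol for the gap by which the trifluoromethoxy member would lie below the other, both barriers taken in electronic energy above the separated molecules at ωB97M-V/def2-TZVP//B3LYP-D3(BJ)/def2-SVP in the gas phase, came out 0.2 kcal/mol too small, which counts as a hit. Stated from member to member, the barrier in electronic energy above the separated molecules at ωB97M-V/def2-TZVP//B3LYP-D3(BJ)/def2-SVP in the gas phase of the trifluoromethoxy member lies 1.7 kcal/mol below that of the chloro member.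

Now the transition states. Bond orders are Wiberg bond orders in the IAO basis, at B3LYP-D3(BJ)/def2-SVP. The transition state is early in both members.

The group stands on C3. The bonds to ask about next are the two that form to O10. The share of its change in bond order that C1-O10 has made at the transition state of the trifluoromethoxy member, 34%, is smaller than that at the transition state of the chloro member, 41%. C1-O10 and C3-O10 are about equally far along at the transition state of the trifluoromethoxy member.

H10 moves across as O10-H10 breaks and H10-O6 forms. H10-O6 and O10-H10 are about equally far along at the transition state of the trifluoromethoxy member, and at the transition state of the trifluoromethoxy member, C1-O10 is further along than H10-O6. Turning to the chloro member, at the transition state of the chloro member, C1-O10 is further along than H10-O6, and at the transition state of the chloro member, O10-H10 is less advanced than C1-O10.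

The remaining bond is O10-O5, which breaks. At the transition state of the trifluoromethoxy member, H10-O6 is less advanced than O10-O5. For the chloro member, at the transition state of the chloro member, O10-O5 is further along than C3-O10, and at the transition state of the chloro member, O10-O5 is further along than H10-O6.

Across the pair, the two members are about the same in the mean share of their change in bond order that the several forming and breaking bonds have made, the share of its change in bond order that C3-O10 has made, the share of its change in bond order that H10-O6 has made, the share of its change in bond order that O10-H10 has made, the share of its change in bond order that O10-O5 has made and the synchronicity, all at the transition state.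

The step ends in `C[C@@H]1O[C@H]1OC(F)(F)F` or `C[C@@H]1O[C@H]1Cl`, each beside the acid `O=C(O)c1ccc(Cl)cc1`. For this end of the path, the reaction energy in electronic energy between the separate, relaxed molecules of the two sides at ωB97M-V/def2-TZVP//B3LYP-D3(BJ)/def2-SVP in the gas phase for the trifluoromethoxy member, -54.8 kcal/mol, is lower than that for the chloro member, -52.6 kcal/mol. Back at the barrier once more, the barrier in electronic energy above the separated molecules at B3LYP-D3(BJ)/def2-SVP in the gas phase for the trifluoromethoxy member, 11.2 kcal/mol, is lower than that for the chloro member, 12.9 kcal/mol.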